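At the reactant end of the path, before any bond has started to change, the molecule on the left of `COc1ccc([C:6]([N-:2][N+:9]#[C:4]C)=[O:8])cc1>>COc1ccc(-[c:6]2[n:2][n:9][c:4](C)[o:8]2)cc1` is intact. As drawn, from left to right, this step is a ring closure of an N-acyl nitrile imine to a 1,3,4-oxadiazole.

The reactant is one open molecule with formal charges of opposite sign on two neighbouring nitrogens. Its reacting atoms run in the sequence C4, N9, N2, C6, O8. C4 is joined to N9 by a triple bond and carries a methyl group. N9 bears the positive charge and has no substituent of its own: its neighbours are C4 and N2. N2 bears the negative charge and likewise has no substituent: its neighbours are N9 and C6. C6 is a carbonyl carbon: it holds O8 by a double bond and carries a phenyl ring. That phenyl ring has a methoxy group para to C6. O8 stands at the end of the sequence and is bonded to C6 alone.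

The product is a neutral molecule that holds a five-membered ring of two carbons, two nitrogens and one oxygen. Reactant and product are isomers: no atom enters or leaves, and no hydrogen moves.

As drawn, one bond forms and none breaks. C4-O8 is the new bond, and it closes the ring between the two ends of the sequence. C6-O8 drops to a single bond, so O8 ends up joined to both ring carbons. N2-C6 rises to a double bond. C4-N9 goes from the triple bond of the reactant to a double bond in the product. The two nitrogens remain joined to each other, and in the product neither carries a formal charge. C4 keeps its methyl group and C6 its methoxy-bearing phenyl ring, so each of these two ring carbons is bonded to O8, to one nitrogen and to its substituent.

At B3LYP-D3(BJ)/def2-SVP in the gas phase: electronic energies, counted from the minimum at the reactant end of the path; a bond's progress is the share made of its change in Wiberg bond order between the path's two ends. This step's barrier is 6.8 kcal/mol and its reaction energy -32.1 kcal/mol. At the saddle point C4-O8 measures 2.31 Å (bond order 0.21). 16%: so far the forming bond has come at the saddle point; over 97 steps of the class, computed alike, the median is 16%, and the middle eight tenths run from 15% to 17%: this step lies at that median. Of these steps the half with a reaction energy of -31.8 kcal/mol or under has its saddle points at a median of 16%, the other half at 16%: within a point of each other: in this class the two halves do not part; this step is of the more downhill half. Its class beside two others computed alike, in the order of their median reaction energies; each gives that median and the median of how far the bonds have come at the saddle points: 342 steps of the kind an intramolecular Diels-Alder reaction: -36.4 kcal/mol, 35%; this step's own class, 97 steps: -31.8 kcal/mol, 16%; 85 steps of the kind a retro-hetero-Diels-Alder loss of sulfur dioxide from a sultine to a diene: +7.3 kcal/mol, 55%. Eight of ten or more of the steps of this step's class keep within one point of its median; allow for as much on a next step of the class. With the geometries unchanged, a better level, ωB97M-V/def2-TZVP, gives this step a reaction energy of -40.4 kcal/mol. At ωB97M-V/def2-TZVP the median reaction energy for this step's class would be about -41 kcal/mol in place of -31.8 kcal/mol.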